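The ring that carries the azide group in `COc1ccc(-c2cnc[c:7]([N:8]=[N+:5]=[N-:2])[n:3]2)cc1` is six-membered and holds two nitrogen atoms. One of them, N3, has C7 as one neighbour and, on its other side, a carbon bearing a para-methoxyphenyl group. C7 carries the azide chain, which runs through N8 and N5 to the terminal N2.

The step as drawn is `COc1ccc(-c2cnc[c:7]([N:8]=[N+:5]=[N-:2])[n:3]2)cc1>>COc1ccc(-c2cnc[c:7]3[n:8][n:5][n:2][n:3]23)cc1`. N3-N2 forms, and the chain closes onto the ring. The product carries a new five-membered ring fused to the six-membered one.

As drawn, from left to right, this step is an azide-tetrazole ring closure.

What should this closure cost? The forecaster pictured the lone pair on N3 attacking N2 while the chain bends out of its near-linear shape. It reasoned that this bending would make the saddle point a strained one to reach. It expected N3 to be a weak nucleophile in an electron-poor ring, and that should raise the barrier somewhat. The para-methoxyphenyl group was thought to push a little electron density toward N3 and to offset part of that rise.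

How high is the barrier? Unless something else is named, an energy here is an electronic energy at ωB97M-V/def2-TZVP on geometries from B3LYP-D3(BJ)/def2-SVP in the gas phase and a barrier is counted from the reactant at its lowest located minimum. For this closure the calculation places a 20.4 kcal/mol barrier at ωB97M-V/def2-TZVP//B3LYP-D3(BJ)/def2-SVP in the gas phase, in electronic energy, above the reactant at its lowest located minimum. As to the climb, the blind forecast of 22.0 kcal/mol for the barrier in electronic energy above the reactant at its lowest located minimum at ωB97M-V/def2-TZVP//B3LYP-D3(BJ)/def2-SVP in the gas phase was 1.6 kcal/mol too high, which counts as a hit.

What happens when the bare electronic energy gives way to other kinds of energy? With zero-point energy the closure shows a 19.9 kcal/mol barrier at ωB97M-V/def2-TZVP//B3LYP-D3(BJ)/def2-SVP in the gas phase, in electronic energy with zero-point energy, above the reactant at its lowest located minimum. The enthalpy of activation is the enthalpy difference between saddle point and reactant, with vibrational and thermal energy included. That quantity appears as a 19.3 kcal/mol barrier at ωB97M-V/def2-TZVP//B3LYP-D3(BJ)/def2-SVP in the gas phase, in enthalpy, above the reactant at its lowest located minimum. Free energy brings a 21.0 kcal/mol barrier at ωB97M-V/def2-TZVP//B3LYP-D3(BJ)/def2-SVP in the gas phase, in free energy (harmonic, 1 atm), above the reactant at its lowest located minimum. The treatment of the low modes gives a 20.7 kcal/mol barrier at ωB97M-V/def2-TZVP//B3LYP-D3(BJ)/def2-SVP in the gas phase, in free energy (low modes after Grimme, 1 atm), above the reactant at its lowest located minimum. Change the standard state, and the harmonic treatment shows a 21.0 kcal/mol barrier at ωB97M-V/def2-TZVP//B3LYP-D3(BJ)/def2-SVP in the gas phase, in free energy (harmonic, 1 M), above the reactant at its lowest located minimum. The low-mode treatment then shows a 20.7 kcal/mol barrier at ωB97M-V/def2-TZVP//B3LYP-D3(BJ)/def2-SVP in the gas phase, in free energy (low modes after Grimme, 1 M), above the reactant at its lowest located minimum.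

From where is the climb counted? Every figure so far starts from the reactant at its lowest located minimum. The minimum at the reactant end of the path is a starting point of its own, and from there the calculation shows a 20.4 kcal/mol barrier at ωB97M-V/def2-TZVP//B3LYP-D3(BJ)/def2-SVP in the gas phase, in electronic energy, above the minimum at the reactant end of the path.

Where does the step lead? The forecaster reasoned that the new five-membered ring would bring stabilization. It reasoned that losing the azide's delocalization would nearly cancel that gain. It also expected the aryl group to twist in the product at some cost in conjugation. The closure should then be slightly downhill.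

The path ends with a -2.3 kcal/mol reaction energy at ωB97M-V/def2-TZVP//B3LYP-D3(BJ)/def2-SVP in the gas phase, in electronic energy, between the minima at the two ends of the path. The same path has a 3.5 kcal/mol reaction energy at B3LYP-D3(BJ)/def2-SVP in the gas phase, in electronic energy, between the minima at the two ends of the path. The closure shows a -2.2 kcal/mol reaction energy at ωB97M-V/def2-TZVP//B3LYP-D3(BJ)/def2-SVP in the gas phase, in electronic energy, between the reactant and the product, each at its lowest located minimum. The blind forecast of -2.0 kcal/mol for the reaction energy in electronic energy between the reactant and the product, each at its lowest located minimum at ωB97M-V/def2-TZVP//B3LYP-D3(BJ)/def2-SVP in the gas phase was 0.2 kcal/mol too high, which counts as a hit.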